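`CO[C:9](=[O:2])[N-:4][N+:7]#[C:5]C#N>>CO[c:9]1[o:2][c:5](C#N)[n:7][n:4]1`

`CO[C:9](=[O:2])[N-:4][N+:7]#[C:5]c1ccc(C(F)(F)F)cc1>>CO[c:9]1[o:2][c:5](-c2ccc(C(F)(F)F)cc2)[n:7][n:4]1`

Each of the two reactions drawn here, read from left to right, is a ring closure of an N-acyl nitrile imine to a 1,3,4-oxadiazole.

Same in both: a methoxy group on C9, with C9 double-bonded to the carbonyl oxygen O2 and single-bonded to N4. N4 carries the formal negative charge. N7 is bonded to N4, carries the formal positive charge and is triple-bonded to C5. That makes an open chain of five atoms, O2, C9, N4, N7 and C5, with O2 and C5 at its two ends.

In both the cyano member and the 4-(trifluoromethyl)phenyl member, one bond forms, C5-O2, and it closes the chain into a five-membered ring. No bond breaks as drawn. Within the ring, C9-O2 drops to a single bond, N4-C9 rises to a double bond, and C5-N7 goes from triple to double. The formal charges are gone from the drawn product. The methoxy group stays on C9, outside the ring.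

The one changed group sits on C5, an atom that gains a bond. In the cyano member, C5 carries a cyano group, attached through its carbon. In the 4-(trifluoromethyl)phenyl member, C5 carries a benzene ring, with the trifluoromethyl group further off, para to the ring carbon attached to C5. Each product is a neutral oxadiazole that keeps its member's group on C5.

Either member's barrier starts from the reactant at its lowest located minimum; gaps of 1.0 kcal/mol or less are left uncalled; one set of geometries, from B3LYP-D3(BJ)/def2-SVP, serves both kinds of energy, and the harmonic frequencies come from there too; every barrier below is computed at B3LYP-D3(BJ)/def2-SVP in the gas phase; to get the zero-point-corrected energy, the harmonic vibrations' zero-point energy is added to the electronic energy.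

The cyano member comes to a barrier of 14.1 kcal/mol in electronic energy, the 4-(trifluoromethyl)phenyl member to one of 9.2 kcal/mol: the two lie 4.9 kcal/mol apart, and the 4-(trifluoromethyl)phenyl member has the lower barrier.

In the zero-point-corrected energy, the cyano member has a barrier of 13.2 kcal/mol and the 4-(trifluoromethyl)phenyl member one of 8.9 kcal/mol; between the two lies a gap of 4.3 kcal/mol, the 4-(trifluoromethyl)phenyl member being the lower.

From electronic energy to the zero-point-corrected energy the cyano member's barrier moves by -0.9 kcal/mol and the 4-(trifluoromethyl)phenyl member's by -0.3 kcal/mol; the 4-(trifluoromethyl)phenyl member's barrier less the cyano member's makes a gap of -4.9 kcal/mol before the change and of -4.3 kcal/mol after, a move of 0.6 kcal/mol.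

Taking the counted pairs of the class together, 56 pairs of 53 reactions, a barrier's move has a median size of 0.4 kcal/mol, a gap's move one of 0.1 kcal/mol, and eight of ten gaps move by no more than 0.1 kcal/mol; of the 28 pairs whose gap is called in electronic energy, the order in the zero-point-corrected energy is the same in 28, the reverse in none and too close to call in none; this pair is among those counted.

When a further pair of the class is taken up, what the gap is in electronic energy serves as the estimate in the zero-point-corrected energy, and eight of ten stay within 0.1 kcal/mol of that; a barrier by itself moves by 0.4 kcal/mol in the median, at least twice as far as a gap (0.1 kcal/mol); what is counted is what the change of the kind of energy does to a pair's gap, not the error of the harmonic treatment.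

Here the gap moves by 0.6 kcal/mol, which is beyond the allowance of 0.1 kcal/mol; the pair's order holds: the 4-(trifluoromethyl)phenyl member has the lower barrier in electronic energy and in the zero-point-corrected energy.

How often such an estimate holds was counted on some computed cases of the class; for further cases it may hold less often.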